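`CC(C)(C)[N+:7](=[CH2:2])[O-:5].c1coc([C:4]#[CH:8])n1`

Five atoms make up the ring in which the bonds change: C2, N7 and O5 of `CC(C)(C)[N+:7](=[CH2:2])[O-:5]`, and C4 and C8 of `c1coc([C:4]#[CH:8])n1`. C2 is a methylene end, doubly bonded to N7, and N7 carries the tert-butyl group and a positive formal charge; O5 carries the negative one. C4 and C8 are the two carbons of the triple bond: C4 bears the oxazole ring, C8 a hydrogen.

Before anything is claimed, the drawing itself has to be settled. C2 and O5 are the two outer atoms of their three-atom unit, and each must find a carbon of the triple bond. That can happen in two ways. One way is drawn as `CC(C)(C)[N+:7](=[CH2:2])[O-:5].c1coc([C:4]#[CH:8])n1>>CC(C)(C)[N:7]1[CH2:2][CH:8]=[C:4](c2ncco2)[O:5]1`: C2-C8 forms and O5-C4 forms, and the carbon with the oxazole ring ends up joined to oxygen. This path goes by the name substituted carbon at oxygen. The other way is drawn as `CC(C)(C)[N+:7](=[CH2:2])[O-:5].c1coc([C:4]#[CH:8])n1>>CC(C)(C)[N:7]1[CH2:2][C:4](c2ncco2)=[CH:8][O:5]1`: here C2-C4 forms and O5-C8 forms, and the path goes by the name substituted carbon at carbon. On either path C2-N7 drops to a single bond and C4-C8 drops to a double bond. Both products are drawn as five-membered rings with N7 bonded to O5, and they differ only in which carbon of the triple bond has met which outer atom.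

Any claim about the progress of a bond needs a yardstick. By bond order is meant the Wiberg bond order in the IAO basis, at B3LYP-D3(BJ)/def2-SVP. With that agreed, what do the drawings leave open? How far have the new bonds come at each transition state? Do the two new bonds of one path come along evenly? How high is each barrier?

Begin at the saddle point of the substituted carbon at oxygen path, and ask about each new bond on its own, as a mean can hide a split. In the calculation, C2-C8 has covered 40% of the way to its product bond order at the transition state of the substituted carbon at oxygen path, and O5-C4 has covered 20% of the way to its product bond order. For the pair as a whole, on average the two forming bonds stand at 30% of their change in bond order.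

The same questions go to the substituted carbon at carbon path, where the new bonds are C2-C4 and O5-C8. Here the optimised structure gives this account: C2-C4 has covered 31% of the way to its product bond order at the transition state of the substituted carbon at carbon path, and O5-C8 has covered 30% of the way to its product bond order. For the pair as a whole, on average the two forming bonds stand at 31% of their change in bond order.

Bond orders leave the heights open, and a height means nothing until the reader knows how to take it. Here the convention is plain: unless the sentence names something else, read every energy as electronic energy at ωB97M-V/def2-TZVP on geometries from B3LYP-D3(BJ)/def2-SVP in the gas phase and every barrier as measured from the separated molecules. How high, then, is each barrier, and how wide is the gap? The calculation has it that going from the substituted carbon at carbon path to the substituted carbon at oxygen path raises the barrier in electronic energy above the separated molecules at ωB97M-V/def2-TZVP//B3LYP-D3(BJ)/def2-SVP in the gas phase by 3.7 kcal/mol, from 7.4 kcal/mol to 11.1 kcal/mol. Which path does that gap put in front? The substituted carbon at carbon path is favoured over the substituted carbon at oxygen path, of the paths computed.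

A gap alone leaves the structures unexamined. In what do the two saddle points differ? Does the overall progress of the pair of new bonds differ? The mean share of their change in bond order that the two forming bonds have made at the transition state of the substituted carbon at carbon path, 31%, and that at the transition state of the substituted carbon at oxygen path, 30%, are about the same. What of the evenness of the two new bonds? The synchronicity at the transition state of the substituted carbon at carbon path, 0.98, is larger than that at the transition state of the substituted carbon at oxygen path, 0.67. Where, on each path, does the evenness stand bond by bond? At the transition state of the substituted carbon at oxygen path, O5-C4 is less advanced than C2-C8, while at the transition state of the substituted carbon at carbon path, C2-C4 and O5-C8 are about equally far along. And where on the way from reactants to products do the saddle points stand? The transition state is early in both paths.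

The products still need checking against the same starting molecules. What do the two rings come to? The reaction energy in electronic energy between the separate, relaxed molecules of the two sides at ωB97M-V/def2-TZVP//B3LYP-D3(BJ)/def2-SVP in the gas phase on the substituted carbon at carbon path, -56.4 kcal/mol, is lower than that on the substituted carbon at oxygen path, -52.3 kcal/mol.

One question on method remains for a sceptic: what do the same structures give with the method that produced the geometries? The barrier in electronic energy above the separated molecules at B3LYP-D3(BJ)/def2-SVP in the gas phase on the substituted carbon at carbon path, 2.8 kcal/mol, is lower than that on the substituted carbon at oxygen path, 4.7 kcal/mol.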